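`C[C:4](=[O:7])[C@@H:2](C(F)(F)F)[SiH3:3]`

The reacting carbon C2 carries four different substituents: a hydrogen, a trifluoromethyl group, a silyl group with Si3 at its centre, and the carbonyl carbon C4. C4 bears a methyl group and is doubly bonded to O7. Si3 and O7 are thus the two ends of a chain that runs through C2 and C4. C2 is a stereocentre, and the two starting structures, `CC(=O)[C@H]([SiH3])C(F)(F)F` and `CC(=O)[C@@H]([SiH3])C(F)(F)F`, are mirror images of one molecule.

The E-alkene path is drawn as `C[C:4](=[O:7])[C@@H:2](C(F)(F)F)[SiH3:3]>>C/[C:4]([O:7][SiH3:3])=[CH:2]\C(F)(F)F`, the Z-alkene path as `C[C:4](=[O:7])[C@H:2](C(F)(F)F)[SiH3:3]>>C/[C:4]([O:7][SiH3:3])=[CH:2]/C(F)(F)F`. The same bonds change on both. Si3-O7 forms and Si3-C2 breaks in the same step, while C2-C4 rises to a double bond and C4-O7 drops to a single bond. The silyl group thus moves from carbon to oxygen. The methyl group, the hydrogen and the trifluoromethyl group stay on their carbons, and no bond to any of them stands among those that change as drawn.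

The stereocentre disappears in the product, and a carbon-carbon double bond with a fixed geometry takes its place. The two paths go by the name of that alkene: `C/[C:4](=[CH:2]\C(F)(F)F)[O:7][SiH3:3]` is the E-alkene and `C/[C:4](=[CH:2]/C(F)(F)F)[O:7][SiH3:3]` the Z-alkene. In the E-alkene the trifluoromethyl group and the methyl group stand on the same side of the double bond. In the Z-alkene the trifluoromethyl group stands on the side of the silyloxy group. The geometry of this double bond is thus what tells the two paths apart. Their reactants are drawn as mirror images, but either enantiomer can take either path.

From these structures the forecaster reasoned that the trifluoromethyl group would help both paths alike through its pull on electrons. It thought that the paths would differ only in the contact between groups. The forecaster expected the trifluoromethyl group to meet the methyl group at the transition state of the E-alkene path. On the Z-alkene path that group should turn toward the smaller oxygen side. The forecaster judged that this one contact would raise the barrier of the E-alkene path. The forecaster expected that the Z-alkene path would have the lower barrier, and that the gap would come from this single contact.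

Barriers are counted from the reactant at its lowest located minimum; unless something else is named they are given in electronic energy, in the gas phase, at ωB97M-V/def2-TZVP//B3LYP-D3(BJ)/def2-SVP. As for the order of the two paths, the blind forecast that the Z-alkene path would have the lower barrier does not hold: the barrier in electronic energy above the reactant at its lowest located minimum at ωB97M-V/def2-TZVP//B3LYP-D3(BJ)/def2-SVP in the gas phase on the E-alkene path, 25.1 kcal/mol, is lower than that on the Z-alkene path, 28.6 kcal/mol. The blind forecast of 1.5 kcal/mol for the gap by which the Z-alkene path would lie below the other, both barriers taken in electronic energy above the reactant at its lowest located minimum at ωB97M-V/def2-TZVP//B3LYP-D3(BJ)/def2-SVP in the gas phase, came out 5.0 kcal/mol too large.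

With both barriers in the text, the two saddle points can be set side by side. Between them, the barrier in electronic energy above the reactant at its lowest located minimum at ωB97M-V/def2-TZVP//B3LYP-D3(BJ)/def2-SVP in the gas phase of the Z-alkene path lies 3.5 kcal/mol above that of the E-alkene path. The E-alkene path is favoured over the Z-alkene path, of the paths computed.

The two paths can also be compared at their end points, where each alkene stands against its reactant. The reaction energy in electronic energy between the separate, relaxed molecules of the two sides at ωB97M-V/def2-TZVP//B3LYP-D3(BJ)/def2-SVP in the gas phase on the Z-alkene path, -7.5 kcal/mol, is higher than that on the E-alkene path, -9.4 kcal/mol.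

What of the saddle points themselves? The bond orders are of Wiberg's kind, in the IAO basis and the charges are IAO charges, at B3LYP-D3(BJ)/def2-SVP. The question at each saddle point is how far the changing bonds have come. The transition state is central in both paths. Going through the bonds and atoms of the reacting centre, the two paths are about the same in the mean share of their change in bond order that the two forming and breaking bonds have made, the charge on Si3, the charge on C2 and the synchronicity, all at the transition state.

The oxygen that receives the silyl group is the atom to compare next. The charge on O7 at the E-alkene transition state, -0.46 e, is more negative than that at the Z-alkene transition state, -0.43 e.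

The barrier in electronic energy above the reactant at its lowest located minimum at B3LYP-D3(BJ)/def2-SVP in the gas phase on the Z-alkene path, 31.8 kcal/mol, is higher than that on the E-alkene path, 28.1 kcal/mol.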